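`C[C:4](=O)[C@@:1]1(C)[CH:7]=[CH:6][C:9](C)=[CH:2]1>>C[C:4](=O)[C@@H:7]1[C:1](C)=[CH:2][C:9](C)=[CH:6]1`

`C[C:4](=O)[C@:1]1(C)[CH:7]=[CH:6][C:9](c2ccccn2)=[CH:2]1>>C[C:4](=O)[C@H:7]1[C:1](C)=[CH:2][C:9](c2ccccn2)=[CH:6]1`

Read from left to right, both reactions drawn here are of one class: each is a [1,5]-sigmatropic shift of an acyl group around a cyclopentadiene ring.

Handedness aside, the single change between the two structures is the group on C9: the methyl member carries a methyl group there, and the 2-pyridyl member carries a 2-pyridyl group, a six-membered ring with one nitrogen atom, bonded to C9 through the ring carbon next to that nitrogen. Everything else in the two reactants is drawn alike, except for the opposite handedness at C1, which does not affect the barriers. Each has a five-membered carbon ring made up of C1, C7, C6, C9 and C2, with double bonds C7-C6 and C9-C2. C1 is the saturated ring atom and bears a methyl group and an acetyl group, whose carbonyl carbon is C4. In both reactions C4-C7 forms and C4-C1 breaks, so the acetyl group passes from C1 to its ring neighbour C7. In the ring, C1-C2 rises to a double bond and C6-C9 rises to a double bond; C7-C6 drops to a single bond and C9-C2 drops to a single bond. C9 lies two ring bonds from C1, through C2, and two ring bonds from C7, through C6. The changed group therefore sits further off from the bonds that form and break, on no atom of those bonds and on no neighbour of such an atom. Each product is a cyclopentadiene in which C7 is the saturated ring atom, bearing one hydrogen and the acetyl group, while C1 keeps its methyl group and C9 keeps the group of its member.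

For either member a barrier is the height above the reactant at its lowest located minimum; no structure is optimised anew in the solvent model: the geometries are the gas-phase ones; all barriers here are electronic energies from one level, B3LYP-D3(BJ)/def2-SVP; two barriers that lie 1.0 kcal/mol or less apart count as too close to call.

In the gas phase the calculation gives 27.2 kcal/mol for the methyl member and 26.9 kcal/mol for the 2-pyridyl member; with 0.3 kcal/mol between the two, the barriers are too close to call.

The methyl member's barrier stands at 26.1 kcal/mol and the 2-pyridyl member's at 24.9 kcal/mol in a conductor-like polarizable continuum model of acetonitrile: the 2-pyridyl member has the lower barrier, by 1.2 kcal/mol.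

With the change of medium the methyl member's barrier moves by -1.1 kcal/mol and the 2-pyridyl member's by -2.0 kcal/mol; the gap, the 2-pyridyl member's barrier less the methyl member's, goes from -0.3 kcal/mol to -1.2 kcal/mol: a move of 0.9 kcal/mol.

With 119 pairs of 98 reactions of this class counted, a single barrier moves by a median of 0.4 kcal/mol, the gap of a pair by a median of 0.3 kcal/mol, signs left aside; eight of ten gaps stay within 0.7 kcal/mol; taken over the 33 pairs whose gap is called in the gas phase: the same order in the conductor-like model of acetonitrile in 28, the other order in none, too close to call in 5; this pair is among those counted.

With a further pair of the class in view, the estimate of the gap in the conductor-like model of acetonitrile is the gap in the gas phase, to within 0.7 kcal/mol in eight cases of ten; against a gap's 0.3 kcal/mol, a barrier's own median move is 0.4 kcal/mol: more, but not twice as much; what is counted is what the change of medium does to a pair's gap, not the error of the continuum model.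

The gap of this pair moves by 0.9 kcal/mol, which lies beyond the 0.7 kcal/mol that covers eight cases of ten; too close to call in the gas phase, the pair's order is called in the conductor-like model of acetonitrile: the 2-pyridyl member has the lower barrier.

How often such an estimate holds was counted on some computed cases of the class; for further cases it may hold less often.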